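Groups first, as drawn in `C/[N:3]=[N+:6](\C)[N-:9]c1ccccc1.C[C:8]#[CH:5]>>C[N:3]1[N:6](C)[N:9](c2ccccc2)[C:8](C)=[CH:5]1`: one methyl group sits on N3, another on N6, a phenyl group on N9, a third methyl group on C8, and a single hydrogen on C5.

The step drawn here, read from left to right, is a 1,3-dipolar cycloaddition of an azimine to an alkyne.

Left side, molecule one: `C/[N:3]=[N+:6](\C)[N-:9]c1ccccc1` is an open chain of three nitrogens, N3, N6 and N9, with a double bond N3-N6 and a single bond N6-N9. N6 carries the formal plus charge and N9 the formal minus charge. Left side, molecule two: `[CH:5]#[C:8]C` is propyne, with its triple bond between C5, the terminal carbon, and C8. Right side: `C[C:8]1=[CH:5][N:3](C)[N:6](C)[N:9]1c1ccccc1` is one neutral molecule built on a five-membered ring of N3, N6, N9, C8 and C5. Two bonds are new. N3-C5 forms between the chain end with the methyl group and the terminal carbon, and N9-C8 forms between the chain end with the phenyl group and the alkyne carbon with the methyl group. What is gone: the double bond of N3-N6, which drops to a single bond; the triple bond of C5-C8, now a ring double bond; and both formal charges.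

Electronic energies in the gas phase are used throughout; by reaction energy is meant the difference between the separate, relaxed molecules of the two sides; both levels are run on one set of geometries, from B3LYP-D3(BJ)/def2-SVP. From B3LYP-D3(BJ)/def2-SVP to B3LYP-D3(BJ)/def2-TZVP this step's reaction energy goes from -63.9 kcal/mol to -54.5 kcal/mol: the reaction energy shifts by +9.4 kcal/mol. Among the 413 steps counted for this class, shifts run from +7.8 kcal/mol to +11.4 kcal/mol in eight cases of ten, with a median of +9.5 kcal/mol; among those counted, this step lies inside that span. With a further step of this class in hand, its reaction energy at B3LYP-D3(BJ)/def2-SVP plus 9.5 kcal/mol stands for the one at B3LYP-D3(BJ)/def2-TZVP, allowing 1.9 kcal/mol, that span's farthest reach from its median; what the margin covers is the shift's spread among the counted steps, not the error of either level. On this step: -63.9 kcal/mol plus 9.5 kcal/mol gives -54.4 kcal/mol; at B3LYP-D3(BJ)/def2-TZVP the calculation gives -54.5 kcal/mol; the difference, 0.1 kcal/mol, is inside the margin.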